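In `COc1ccc(-c2ccc(O)cc2CO)c2c1C[N@H+:10]([C@@:5](Oc1ccccc1)(OC(C)(C)C)[O-:3])C(C)(C)C2.[nH:9]1[c:2](=[O:7])cccc1>>CC1(C)Cc2c(c(OC)ccc2-c2c(CO)cc(cc2)O)C[N:10]1[C@@:5]([OH:3])(Oc1ccccc1)OC(C)(C)C.c1cc[c:2]([n:9]c1)[OH:7]` the bonds to make are O3-H9 and H10-O7, and the bonds to break are N10-H10 and N9-H9. What happens here is a proton relay through 2-pyridone that turns a zwitterionic tetrahedral adduct into the neutral form.

Start with the drawing. In the substrate, N10 carries a formal plus charge and the hydrogen H10. It is also bonded to a benzylic methylene, to a carbon with two methyl groups, and to C5. That carbon holds the formally negative O3, a phenoxy group and a tert-butoxy group. The biaryl part, with its methoxy, phenol and hydroxymethyl groups, holds none of the four bonds named above. In the pyridone, N9 holds H9, and its ring neighbour C2 carries the carbonyl oxygen O7. On the product side, O3 bears the former H9, O7 bears the former H10, N10 is a neutral amine nitrogen, and N9 is a ring nitrogen with no hydrogen on it. Both formal charges are gone there.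

So the pyridone has to give up one hydrogen and take on another. What does the transition state look like? Is H9 closer to N9 or to O3? Is H10 closer to N10 or to O7?

Each hydrogen has a pair of yardsticks. For H9 they are an N9-H9 distance of 1.04 Å at the start of the path and an O3-H9 distance of 0.99 Å at the path's end. For H10 the matching pair is an N10-H10 distance of 1.04 Å at the path's reactant end and an H10-O7 distance of 0.99 Å at the path's product end. Now the picture between them: H9 has O3-H9 measuring 1.04 Å in the transition state and an N9-H9 distance of 1.57 Å at the transition state. H10 has an N10-H10 length of 1.19 Å in the transition structure and an H10-O7 distance of 1.33 Å in the transition structure.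

A second measure helps here: bond orders are Wiberg values, from GFN2-xTB. Around H9 the computation gives O3-H9 with a bond order of 0.69 in the transition structure and N9-H9 with a bond order of 0.17. Around H10 the computed structure has N10-H10 with a bond order of 0.55 and H10-O7 with a bond order of 0.33. What about the heavy-atom bonds next to these hydrogens? On the substrate side stand C5-O3 with a bond order of 1.06 and N10-C5 with a bond order of 0.86, and on the pyridone side stands O7-C2 with a bond order of 1.32.

How high is the climb, and where does the step stop? The coordinates and energies come from OrbMol v2 (a neural network potential). One note on the energies: gas-phase free energy (low modes after Grimme, 1 atm and 298 K) is meant, measured from the reactant-side minimum, if nothing else is said; at the reactant end the molecules lie together as a single complex. The climb comes out as a 5.7 kcal/mol barrier. For the whole step, the calculation puts a reaction energy of 2.2 kcal/mol, between the path's two minima, where the products stay together as one complex. The path started from a single starting conformer. The potential aims to copy ωB97M-V with def2-TZVPD. A shift fitted to DFT on like steps lowered the energy of the saddle point by three tenths of a kcal/mol.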